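`C[C@H:9]1[CH:6]=[C:5](C2CCCC2)[CH2:8][S:4]1(=O)=O`

Which bonds have to be made and broken in this step, and what stands on each side?

C9-S4 and C8-S4 have to break in `C[C@H:9]1[CH:6]=[C:5](C2CCCC2)[CH2:8][S:4]1(=O)=O>>C/[CH:9]=[CH:6]/[C:5](C1CCCC1)=[CH2:8].O=[S:4]=O`.

The step drawn here, read from left to right, is a cheletropic loss of sulfur dioxide from a 3-sulfolene to a diene.

C9-C6 rises to a double bond, C5-C8 rises to a double bond, and C6-C5 drops to a single bond. The atoms of these three bonds are already joined to each other in the reactant.

Take the left side. The reactant is one molecule with a five-membered ring made of S4, C9, C6, C5 and C8. S4 bears two oxygen atoms, each doubly bonded, and its two ring bonds go to C9 and C8. C9 is a stereocentre as drawn, with a methyl group and a hydrogen beside its ring bonds. C6 carries one hydrogen, C5 carries a cyclopentyl group, and C8 is a methylene group.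

On the right stand two separate molecules. One is sulfur dioxide, in which S4 is bonded to its two oxygen atoms alone. The other is an open-chain diene whose chain runs from the methyl group through C9, C6 and C5 to C8, a methylene end. The C9-C6 double bond is drawn trans, with the methyl group and C5 on opposite sides.

The comparison is of electronic energies in the gas phase; the two levels differ in how the energy is computed, not in the structures: the geometries are those of B3LYP-D3(BJ)/def2-SVP; a reaction energy is the difference between the separate, relaxed molecules of the two sides. For this step the calculation gives a reaction energy of 18.7 kcal/mol at M06-2X/def2-TZVP and of 19.6 kcal/mol at ωB97M-V/def2-TZVP, a shift of +0.9 kcal/mol. Among the 493 steps counted for this class, the shift has its median at +0.8 kcal/mol; +0.4 kcal/mol to +1.5 kcal/mol holds eight of ten; this step, one of those counted, lies inside that span. As to a further step of the class, the class's rule gives that step's reaction energy at ωB97M-V/def2-TZVP as the one at M06-2X/def2-TZVP plus 0.8 kcal/mol, usually to within 0.7 kcal/mol, that span's farthest reach from its median; such a margin covers the move from one level to the other and says nothing of the error left at the second. This step by the rule: 18.7 kcal/mol plus 0.8 kcal/mol comes to 19.5 kcal/mol; the calculation at ωB97M-V/def2-TZVP has 19.6 kcal/mol; the two values lie 0.1 kcal/mol apart, inside the margin.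

How often such an estimate holds was counted on some computed cases of the class; for further cases it may hold less often.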